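`CC(=O)N(C)[C:8]([CH2:6][CH2:4][CH:9]=[CH2:7])=[CH2:1]`

A: The bonds to be made and broken are these. C7-C1 forms, and C4-C6 breaks. Around them, C9-C4 rises to a double bond, C6-C8 rises to a double bond, C7-C9 drops to a single bond, and C8-C1 drops to a single bond.

B: Write the whole step down, please.

A: `CC(=O)N(C)[C:8]([CH2:6][CH2:4][CH:9]=[CH2:7])=[CH2:1]>>CC(=O)N(C)[C:8](=[CH2:6])[CH2:1][CH2:7][CH:9]=[CH2:4]`. The carbon that carries the methylated acetamide nitrogen is C8, and it keeps that nitrogen throughout.

B: Without labels, reactant and product are the same molecule, `C=CCCC(=C)N(C)C(C)=O`. And the reacting atoms at the saddle point?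

A: At the saddle point they form a ring of six atoms, C1, C8, C6, C4, C9 and C7, in the boat shape. That geometry, and the minima on both sides, were optimised at B3LYP-D3(BJ)/def2-SVP; every other level here is a single point on those structures.

B: Then my questions. How high is the barrier at the geometry's own level? What do the other levels give for it? By how much does each differ?

A: A convention before anything else: unless something else is named, an energy here is an electronic energy at B3LYP-D3(BJ)/def2-SVP in the gas phase, and a barrier is counted from the reactant at its lowest located minimum. The optimisation level itself yields a barrier in electronic energy above the reactant at its lowest located minimum at B3LYP-D3(BJ)/def2-SVP in the gas phase that comes to 39.6 kcal/mol.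

B: Same functional name, other basis set?

A: There the single points yield a barrier in electronic energy above the reactant at its lowest located minimum at B3LYP-D3(BJ)/6-31G(d)//B3LYP-D3(BJ)/def2-SVP in the gas phase that comes to 39.0 kcal/mol.

B: Next name in the row.

A: For this one the calculation finds a barrier in electronic energy above the reactant at its lowest located minimum at PBE0-D3(BJ)/def2-TZVP//B3LYP-D3(BJ)/def2-SVP in the gas phase that comes to 41.0 kcal/mol.

B: And the two remaining levels?

A: One of them has a barrier in electronic energy above the reactant at its lowest located minimum at ωB97M-V/def2-TZVP//B3LYP-D3(BJ)/def2-SVP in the gas phase that comes to 46.0 kcal/mol. The other has a barrier in electronic energy above the reactant at its lowest located minimum at ωB97X-D/def2-SVP//B3LYP-D3(BJ)/def2-SVP in the gas phase that comes to 47.1 kcal/mol.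

B: What about the reaction energy, with identical molecules on the two sides?

A: The optimised minima yield a reaction energy of 0.0 kcal/mol in electronic energy between the separate, relaxed molecules of the two sides at B3LYP-D3(BJ)/def2-SVP in the gas phase.

B: Now the shifts against the geometry's own level, in the same order.

A: To begin, going from B3LYP-D3(BJ)/def2-SVP to B3LYP-D3(BJ)/6-31G(d)//B3LYP-D3(BJ)/def2-SVP, in electronic energy in the gas phase, moves the barrier, counted from the reactant at its lowest located minimum, by 0.6 kcal/mol, which counts as about the same.

B: Go on.

A: Then, going from B3LYP-D3(BJ)/def2-SVP to PBE0-D3(BJ)/def2-TZVP//B3LYP-D3(BJ)/def2-SVP, in electronic energy in the gas phase, raises the barrier, counted from the reactant at its lowest located minimum, by 1.4 kcal/mol.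

B: The third?

A: Here, going from B3LYP-D3(BJ)/def2-SVP to ωB97M-V/def2-TZVP//B3LYP-D3(BJ)/def2-SVP, in electronic energy in the gas phase, raises the barrier, counted from the reactant at its lowest located minimum, by 6.4 kcal/mol.

B: And the remaining one?

A: Finally, going from B3LYP-D3(BJ)/def2-SVP to ωB97X-D/def2-SVP//B3LYP-D3(BJ)/def2-SVP, in electronic energy in the gas phase, raises the barrier, counted from the reactant at its lowest located minimum, by 7.5 kcal/mol.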